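The forecaster's first thought on seeing these structures was of one cyclic transition state: `s1c(c(-c2c(F)cc(F)cc2)cc1)/[CH:9]=[N:2]\c1ccc(cc1)F.[OH:8][C:10]([C@@H]1CCC[N:4]1[C:3]1=[CH:1]CCCC1)=O>>C1C/[C:3](=[N+:4]2\[C@H]([C:10](=O)[O-:8])CCC2)[C@H:1]([C@H:9](c2sccc2-c2c(cc(cc2)F)F)[NH:2]c2ccc(cc2)F)CC1`. The change drawn is an addition of a proline enamine to an imine. In the substrate, N2 and C9 share the imine double bond. N2 bears a fluorophenyl ring, and C9 bears a thiophene ring that carries a difluorophenyl ring. In the cyclohexanone proline enamine, C3 and C1 share the double bond of a six-membered ring, and N4 belongs to the five-membered proline ring. C10 is the carbon of the acid group, and H8 sits on its O8. As drawn, C9-C1 forms, N2-H8 forms and H8-O8 breaks. The product carries a positive charge on N4 and a negative charge on O8.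

The forecaster pictured C1 attacking C9 and the acid group delivering H8 from O8 to N2 in that one state. The forecaster reasoned that protonation of the imine would make C9 strongly electrophilic. It reasoned that the imine nitrogen should be reasonably basic and that the acid should be a good donor. The forecaster expected a nearly formed N2-H8 bond at the saddle point, with some sharing left with O8. The forecaster argued that C9-C1 should be fairly tight, since the charge separation would need substantial bond formation to pay for it. It reasoned that a protonated imine should be a strong electrophile and that this should allow some earliness. The forecaster judged that in the gas phase the separating charges would depend on close contact between the carboxylate and the iminium end, and that this should keep the barrier from being very small. The forecaster expected the thienyl group on C9 and the cyclohexene ring at C1 to add a small cost. The forecaster concluded with a value for the barrier and one for each of those two bonds.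

Now to the calculation. Both energies and geometries rest on OrbMol v2 (a neural network potential). For the energies, gas-phase free energy (298 K, 1 atm, low modes after Grimme) is meant, measured from the two partners' complex. The step comes out with a 17.3 kcal/mol barrier. The blind guess of 14.0 kcal/mol for the barrier was 3.3 kcal/mol too low. The step also carries a reaction energy of -2.6 kcal/mol from the first minimum to the last. A single conformer and arrangement of the partners was followed, and a lower one may exist.

Next, the bonds themselves. The bond orders are of Wiberg's kind, computed with GFN2-xTB. The three bonds drawn as forming or breaking come with C9-C1 with a bond order of 0.29 at the saddle, N2-H8 with a bond order of 0.68 and H8-O8 with a bond order of 0.20. Around the enamine, the computation shows C3-C1 with a bond order of 1.40 and N4-C3 with a bond order of 1.34. Around the imine and the acid group, the same structure has N2-C9 with a bond order of 1.41 and O8-C10 with a bond order of 1.39.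

The lengths complete the picture, beginning with the new carbon-carbon bond. The computed saddle point has C9-C1 at 2.26 Å at the saddle point. The guess of 2.05 Å for C9-C1 proved 0.21 Å too short. The other side of the step has C9-C1 at 1.56 Å at the end of the path.

The proton comes next. On its oxygen side, the structures show H8-O8 of length 0.99 Å at the reactant end of the path and H8-O8 at 1.44 Å at the transition state. On its nitrogen side, they show an N2-H8 length of 1.03 Å at the path's product end and N2-H8 at 1.10 Å in the transition state. The guess of 1.15 Å for N2-H8 ended up 0.05 Å too long. The potential approximates ωB97M-V in def2-TZVPD. A shift fitted to DFT on related steps lowered the energy of the saddle point by three tenths of a kcal/mol.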